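Notes to self on this step: `Cl[C:8]([CH:4]=[CH2:7])=[CH2:3].CS[C:6]1=[CH:5]C(=O)C=CC1=O>>CS[C@@:6]12C(=O)C=CC(=O)[C@@H:5]1[CH2:7][CH:4]=[C:8](Cl)[CH2:3]2`. First thought on seeing these two molecules: the forecaster reasoned that the two carbonyl groups flanking C5 and C6 would make that double bond strongly electron-poor, with the chlorinated molecule acting as the nucleophile.

The step drawn here, read from left to right, is a Diels-Alder reaction. Partner A is `[CH2:7]=[CH:4][C:8](=[CH2:3])Cl`, which bears C3, C4, C7 and C8, and partner B is `CS[C:6]1=[CH:5]C(=O)C=CC1=O`, which bears C5 and C6.

Reading the drawing: in partner A the methylene ends are C3 and C7, and the chlorine stands on C8. In partner B, the methylthio group stands on C6, and C5 carries a hydrogen. C7-C5 and C3-C6 form, closing a new ring of six atoms on the old ring. C4-C8 rises to a double bond, while C7-C4, C8-C3 and C5-C6 each drop to a single bond. C6 ends up bonded to sulfur, C3, C5 and a carbonyl carbon.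

The forecaster argued, mistakenly, that the methylthio group would push electron density into C6 and shift the positive character towards C5; a π donor on C6 in fact makes the far carbon, C5, more electron-rich. It also thought that this group would get in the way at C6. The forecaster reasoned that the plain methylene end C7 would meet C5 more readily than the C3 end next to the chlorine-bearing carbon. C7-C5 should therefore form sooner and further, and C3-C6 should trail well behind. The forecaster expected a partly made C7-C5 and a distinctly longer C3-C6 at the saddle point.

For the barrier, the forecaster judged that the ring double bond should be a good reaction partner and that the chlorine would be a mild perturbation. The methylthio group should add some resistance and some deactivation at C6. The forecaster concluded that one well-formed bond and one lagging bond would put the transition state midway between reactant and product.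

Now the calculation. The saddle point has a single imaginary frequency of 495i cm-1. The reacting atoms form a ring of six atoms there, and the path is endo.

Take the new bond at C5: the optimised structure has a C7-C5 distance of 1.99 Å at the transition state. The forecast of 2.12 Å for C7-C5 was 0.13 Å too long, which counts as a hit. At the other end of the new ring, the saddle point has a C3-C6 distance of 2.62 Å. The forecast of 2.50 Å for C3-C6 was 0.12 Å too short, which counts as a hit. For scale, the path closes with a C7-C5 distance of 1.55 Å at the product end of the path and a C3-C6 distance of 1.54 Å.

Next, how far the bonds have come; here charges are IAO charges and bond orders are Wiberg bond orders in the IAO basis, at B3LYP-D3(BJ)/def2-SVP. The saddle point carries a bond order of 0.49 for C7-C5 at the transition state beside a bond order of 0.20 for C3-C6. In the old skeleton it holds a bond order of 1.33 for C4-C8, a bond order of 1.38 for C7-C4 and a bond order of 1.55 for C8-C3, and the ring bond of partner B shows a bond order of 1.34 for C5-C6. C7-C5 has covered 49% of the way to its product bond order, and C3-C6 has covered 19% of the way to its product bond order. On average the two forming bonds stand at 34% of their change in bond order. The blind forecast that the transition state would be central does not hold: the transition state is early. Along the path C3-C6 lags behind C7-C5, and the path runs in one stage. Of the stretching of the two forming bonds in the imaginary mode, C7-C5 makes up 89%.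

On the frontier orbitals, the gap from the HOMO of partner B to the LUMO of partner A at B3LYP-D3(BJ)/def2-SVP, 5.3 eV, is larger than the gap from the HOMO of partner A to the LUMO of partner B at B3LYP-D3(BJ)/def2-SVP, 3.1 eV. Between the molecules, partner A has given up 0.10 e of charge at the transition state, and partner B has taken up 0.10 e of charge at the transition state.

Energies now, and the convention for them: the setting, unless another is named: electronic energy, PBE0-D3(BJ)/def2-SVP//B3LYP-D3(BJ)/def2-SVP, the gas phase, with a barrier measured from the separated molecules. On the cost of deformation, the electronic distortion energy of partner A at B3LYP-D3(BJ)/def2-SVP in the gas phase, 19.6 kcal/mol, is larger than that of partner B, 10.3 kcal/mol. Opposite that stands an electronic interaction energy of -23.0 kcal/mol between the two distorted partners at the transition state at B3LYP-D3(BJ)/def2-SVP in the gas phase. The step as a whole comes with a -53.4 kcal/mol reaction energy between the separate, relaxed molecules of the two sides, in electronic energy at PBE0-D3(BJ)/def2-SVP//B3LYP-D3(BJ)/def2-SVP in the gas phase.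

The climb comes out as a 7.0 kcal/mol barrier above the separated molecules, in electronic energy at B3LYP-D3(BJ)/def2-SVP in the gas phase. Next comes a 4.6 kcal/mol barrier above the separated molecules, in electronic energy at PBE0-D3(BJ)/def2-SVP//B3LYP-D3(BJ)/def2-SVP in the gas phase. The blind forecast of 13.0 kcal/mol for the barrier in electronic energy above the separated molecules at PBE0-D3(BJ)/def2-SVP//B3LYP-D3(BJ)/def2-SVP in the gas phase was 8.4 kcal/mol too high. With the geometries unchanged, a better level, ωB97M-V/def2-TZVP, gives this step a barrier of 14.2 kcal/mol and a reaction energy of -45.3 kcal/mol.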